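Here is what the forecaster saw: `C[Se@@:9](=[O:2])[C:7](C)(Cc1ccco1)[CH3:3]>>C[Se:9][OH:2].C[C:7](Cc1ccco1)=[CH2:3]`. As drawn, from left to right, this step is a selenoxide syn elimination.

What was the forecaster's first thought? The forecaster thought that the bond between C7 and selenium was weak and that O2 was a strong base toward hydrogen.

Check the drawing with me before we go on. On the left, Se9 carries a methyl group, the oxygen O2 and the carbon C7. C7 in turn bears the methyl carbon C3, another methyl group and a furylmethyl group, and H3 sits on C3. On the right, you find the former H3 on O2, and C3 is doubly bonded to C7. Which bonds must change? H3-O2 forms, H3-C3 and C7-Se9 break, C3-C7 rises to a double bond, and Se9-O2 drops to a single bond.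

What did the forecaster make of all this? The forecaster judged that the substitution at C7 would help the bond to selenium break. The forecaster reasoned that an internal base and a stretching bond to selenium would tie the hydrogen transfer to the departure of selenium. The transition state was therefore expected to be central. H3 should sit about midway between C3 and O2, and both of its bonds should be stretched to match. The forecaster assumed that the tertiary C7 and the weak bond to selenium would keep the barrier down.

Now turn to the calculation, and begin with the bond that H3 must leave. The optimised structure starts with H3-C3 measuring 1.10 Å at the reactant end of the path and arrives at H3-C3 measuring 1.30 Å at the transition state. The forecast of 1.35 Å for H3-C3 was 0.05 Å too long, which counts as a hit.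

What about the bond that H3 is making? The path ends with H3-O2 measuring 0.97 Å at the product end of the path, and the transition state has H3-O2 measuring 1.31 Å at the transition state. The forecast of 1.30 Å for H3-O2 was 0.01 Å too short, which counts as a hit.

And the selenium? The carbon-selenium bond runs from C7-Se9 measuring 2.06 Å at the reactant end of the path to C7-Se9 measuring 2.57 Å at the transition state.

Distances are one view of the bonds, and you can also count electrons; by bond order is meant the Wiberg bond order in the IAO basis, by charge the IAO charge, at B3LYP-D3(BJ)/def2-SVP. The transition state carries a bond order of 0.38 for H3-O2 at the transition state and a bond order of 0.52 for H3-C3. Beside them come a bond order of 0.40 for C7-Se9 and a bond order of 1.31 for C3-C7.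

How far along is each bond, then? H3-O2 stands at 45% of its change in bond order, and H3-C3 stands at 45% of its change in bond order. C7-Se9 stands at 49% of its change in bond order. The three forming and breaking bonds have made 46% of their change in bond order on average. The blind forecast that the transition state would be central holds: the saddle point is central. At the transition state, H3-O2, H3-C3 and C7-Se9 are about equally far along, and along the path the bonds change in one stage.

Which bonds carry the motion across the saddle point? The structure has a single imaginary frequency of 930i cm-1. Of the stretching of the three forming and breaking bonds in the imaginary mode, H3-O2 makes up 55%, and of the stretching of the three forming and breaking bonds in the imaginary mode, H3-C3 makes up 45%. Of the stretching of the three forming and breaking bonds in the imaginary mode, C7-Se9 makes up 0%.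

Read the charges in pairs, atom by atom. For selenium, the calculation sets a charge of 1.06 e on Se9 at the reactant end of the path beside a charge of 0.68 e on Se9 at the transition state. For the oxygen, you see a charge of -0.88 e on O2 at the reactant end of the path beside a charge of -0.72 e on O2 at the transition state. For the hydrogen in transit, you see a charge of 0.15 e on H3 at the reactant end of the path beside a charge of 0.23 e on H3 at the transition state.

That leaves the energy. What follows is electronic energy at ωB97M-V/def2-TZVP on geometries from B3LYP-D3(BJ)/def2-SVP in the gas phase, with each barrier counted from the minimum at the reactant end of the path, wherever nothing else is named. Across the whole step, the calculation arrives at a -5.2 kcal/mol reaction energy between the minima at the two ends of the path, in electronic energy at ωB97M-V/def2-TZVP//B3LYP-D3(BJ)/def2-SVP in the gas phase.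

What does a surrounding medium do? At B3LYP-D3(BJ)/def2-SVP, in electronic energy, a conductor-like polarizable continuum model of acetonitrile in place of the gas phase raises the barrier, counted from the reactant at its lowest located minimum, by 2.0 kcal/mol. At B3LYP-D3(BJ)/def2-SVP, in electronic energy, the SMD (solvation model based on density) continuum model of toluene in place of the gas phase moves the barrier, counted from the reactant at its lowest located minimum, by 0.4 kcal/mol: the two values count as about the same.

Now for the height itself, method by method. Keeping the structures of the saddle point and of the minima on both sides as B3LYP-D3(BJ)/def2-SVP gave them, the barrier in electronic energy above the minimum at the reactant end of the path in the gas phase is 17.3 kcal/mol at B3LYP-D3(BJ)/def2-SVP, 19.4 kcal/mol at B3LYP/6-31G(d), 25.1 kcal/mol at M06-2X/def2-TZVP, 22.8 kcal/mol at ωB97X-D/def2-SVP and 25.6 kcal/mol at ωB97M-V/def2-TZVP. The blind forecast of 20.0 kcal/mol for the barrier in electronic energy above the minimum at the reactant end of the path at ωB97M-V/def2-TZVP//B3LYP-D3(BJ)/def2-SVP in the gas phase was 5.6 kcal/mol too low.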